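I start with what is drawn. Partner A is `[O-:1][N+:5]#[C:2]Cl`, which bears O1, C2 and N5, and partner B is `O=C1[CH:3]=[C:6](Cl)CCC1`, which bears C3 and C6. In `Cl[C:2]#[N+:5][O-:1]` a chlorine sits on C2, and C2, N5 and O1 follow one another in a chain, with the formal negative charge on O1 and the positive one on N5. In `O=C1CCC[C:6](Cl)=[CH:3]1` the carbon-carbon double bond lies inside a six-membered ring. C6 carries a chlorine. C3 carries a hydrogen and is the neighbour of the carbonyl carbon.

Which bonds must change? C2-C6 forms. O1-C3 forms. C2-N5 drops to a double bond and C6-C3 drops to a single bond. The product `O=C1CCC[C@:6]2(Cl)[C:2](Cl)=[N:5][O:1][C@H:3]12` then has a new five-membered ring fused to the old one, and C6 ends up with four non-hydrogen neighbours.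

Now the blind view, from the structures alone. The forecaster reasoned that the carbonyl group makes C6 the accepting end of the alkene. It mistakenly thought that C2 is the end of the three-atom chain with the greater weight in the filled frontier orbital (in a nitrile oxide that end is the oxygen), and so took C2 and C6 to be the matched pair. From this it expected C2-C6 to be the more advanced of the two new bonds at the saddle point. It also expected the chlorine on C6 and the new quaternary centre to push the barrier toward the upper part of the range it assumed for additions of this type.

I go to the geometry. The reacting atoms form a ring of five atoms at the saddle point, and the optimised structure has C2-C6 at 2.21 Å and O1-C3 at 2.35 Å at the transition state. On the carbon-carbon contact: the forecast of 2.20 Å for C2-C6 is 0.01 Å shorter than the calculated value and counts as a hit. The forecast of 2.45 Å for O1-C3 is 0.10 Å longer than the calculated value and counts as a hit.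

How far have the bonds come? I fix the terms: by bond order is meant the Wiberg bond order in the IAO basis, by charge the IAO charge, at B3LYP-D3(BJ)/def2-SVP. I find that C2-C6 has covered 30% of the way to its product bond order at the transition state, and that O1-C3 has covered 22% of the way to its product bond order. The blind forecast that C2-C6 would be further along than O1-C3 at the transition state has the numbers leaning in its favour: they put C2-C6 ahead, though not by enough on every measure for a firm call. As for the place on the path, this is an early transition state.

What does bending the partners cost? Here I need energies, and barriers are counted from the separated molecules; unless something else is named they are given in electronic energy, in the gas phase, at ωB97M-V/def2-TZVP//B3LYP-D3(BJ)/def2-SVP. In the split of the barrier, the 15.3 kcal/mol of electronic energy to distort partner A, the 6.7 kcal/mol of electronic energy to distort partner B and the electronic interaction energy of -14.7 kcal/mol between them add up to the barrier of 7.3 kcal/mol in electronic energy above the separated molecules at B3LYP-D3(BJ)/def2-SVP in the gas phase.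

How high is the climb? The calculation gives a barrier in electronic energy above the separated molecules at ωB97M-V/def2-TZVP//B3LYP-D3(BJ)/def2-SVP in the gas phase that comes to 13.0 kcal/mol. For the height, the blind forecast of 14.0 kcal/mol for the barrier in electronic energy above the separated molecules at ωB97M-V/def2-TZVP//B3LYP-D3(BJ)/def2-SVP in the gas phase lies 1.0 kcal/mol over the calculated value and counts as a hit. Where does the step end? The product side shows a reaction energy in electronic energy between the separate, relaxed molecules of the two sides at ωB97M-V/def2-TZVP//B3LYP-D3(BJ)/def2-SVP in the gas phase that comes to -50.6 kcal/mol.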